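Here is the step for today, and I want you to read it slowly: `COC[C:6](CCC/[CH:1]=[CH:8]/[CH:4]=[CH2:2])=[CH2:9]>>COC[C@@:6]12CCC[C@@H:1]1[CH:8]=[CH:4][CH2:2][CH2:9]2`. The forecaster reasoned that the conjugated unit from C1 to C2 would serve as the diene. It thought the terminal alkene at C6 and C9 would be the dienophile. As drawn, from left to right, this step is an intramolecular Diels-Alder reaction.

What can you read off the drawing yourself? C6 carries the methoxymethyl group, and a three-carbon tether joins it to C1. Two bonds form, C1-C6 and C2-C9. C4-C8 rises to a double bond. C2-C4, C8-C1 and C9-C6 each drop to a single bond. The product as drawn holds a six-membered ring fused to a five-membered ring.

How high a barrier should you picture? The forecaster reasoned that neither partner carried a strong polarizing substituent. It reasoned that no donor-acceptor pairing would ease the climb. It thought the tether would lower the barrier only modestly. The forecaster judged that the quaternary centre forming at C6 would add some cost. The forecaster concluded with a single figure for the barrier.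

And how close should the reacting carbons come at the saddle point? The forecaster reasoned that the tether would pull C1 and C6 together. It thought the extra substitution at C6 would push against bonding there. The forecaster judged that these two effects would roughly cancel. The two forming bonds should then be alike, with C1-C6 slightly the shorter. What about the look of the transition state as a whole? The forecaster expected it to be central because both partners were electronically little perturbed.

Now you can turn to the calculation. Here the level is ωB97M-V/def2-TZVP//B3LYP-D3(BJ)/def2-SVP in the gas phase, energies are told in electronic energy and a barrier is measured from the reactant at its lowest located minimum, save where something else is named. How high is the climb, then? Keeping the structures of the saddle point and of the minima on both sides as B3LYP-D3(BJ)/def2-SVP gave them, the barrier in electronic energy above the reactant at its lowest located minimum in the gas phase is 23.2 kcal/mol at B3LYP-D3(BJ)/def2-SVP, 26.8 kcal/mol at B3LYP-D3(BJ)/def2-TZVP, 28.4 kcal/mol at M06-2X/def2-TZVP, 23.6 kcal/mol at PBE0-D3(BJ)/def2-TZVP and 28.8 kcal/mol at ωB97M-V/def2-TZVP. The blind forecast of 28.0 kcal/mol for the barrier in electronic energy above the reactant at its lowest located minimum at ωB97M-V/def2-TZVP//B3LYP-D3(BJ)/def2-SVP in the gas phase was 0.8 kcal/mol too low, which counts as a hit. And where does the path end? It arrives at a -37.9 kcal/mol reaction energy between the reactant and the product, each at its lowest located minimum, in electronic energy at ωB97M-V/def2-TZVP//B3LYP-D3(BJ)/def2-SVP in the gas phase.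

What kind of path joins the two ends? The path runs in one stage. At the saddle point the ring fusion is cis. Take the new bonds one at a time. The optimised structure has C2-C9 measuring 2.17 Å at the transition state. The forecast of 2.32 Å for C2-C9 was 0.15 Å too long, which counts as a hit. Look now at the other new bond, where the saddle point shows C1-C6 measuring 2.34 Å. The forecast of 2.24 Å for C1-C6 was 0.10 Å too short, which counts as a hit. Put the two distances side by side, and C1-C6 at the transition state, 2.34 Å, is longer than C2-C9, 2.17 Å. The forecast that C1-C6 would be slightly the shorter does not hold. For scale, you find C2-C9 measuring 1.53 Å at the product end of the path and C1-C6 measuring 1.57 Å.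

How far have the bonds come? The bond orders are of Wiberg's kind, in the IAO basis and the charges are IAO charges, at B3LYP-D3(BJ)/def2-SVP. At the saddle point you find C2-C9 with a bond order of 0.41 at the transition state and C1-C6 with a bond order of 0.30. On the diene side you find C2-C4 with a bond order of 1.48, C8-C1 with a bond order of 1.51 and C4-C8 with a bond order of 1.38. The dienophile's drawn double bond shows C9-C6 with a bond order of 1.49. The bond order of C1-C6 at the transition state, 0.30, is smaller than that of C2-C9, 0.41. Now turn those orders into progress. C2-C9 stands at 40% of its change in bond order at the transition state. C1-C6 stands at 31% of its change in bond order. On average the two forming bonds stand at 36% of their change in bond order. The blind forecast that the transition state would be central does not hold: the saddle point is early.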